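What could the forecaster see, and what not? It saw the two reactants, `C[C:3](=[CH2:7])[NH:4]N` and `[O:9]=[CH2:2]`, the single product `C/[C:3]([CH2:7][O:9][CH3:2])=[N:4]\N`, and the bonds that change. It saw no length, no bond order and no energy from any calculation.

What do the drawn structures say by themselves? C2-H4 forms and C7-O9 forms, while N4-H4 breaks. C3-N4 rises to a double bond, C7-C3 drops to a single bond, and C2-O9 drops to a single bond. The reacting atoms C7, C3, N4, H4, C2 and O9 close a ring of six atoms at the transition state.

How did the forecaster come to its barrier? The forecaster reasoned that both new contacts pair atoms of mismatched polarity. It thought that C7 is a nucleophilic carbon that would have to attack an electron-rich oxygen, and it thought that a protic hydrogen on nitrogen would have to arrive at an electropositive carbonyl carbon. The forecaster concluded that charge transfer would give little stabilisation, so it expected a high barrier.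

What did it think about the geometry? The forecaster pictured a tight ring. It reasoned that a forming carbon-oxygen bond should be shorter at a transition state than a forming carbon-carbon bond would be. It expected the hydrogen to be partly transferred, with N4-H4 stretched beyond its length in the reactant.

Where did it place the transition state? The forecaster judged that neither the energy released nor the height of the barrier would pull the saddle point clearly to either side, so it expected a central one.

The saddle point and the energies are the RGD1 data set's: electronic energies at B3LYP-D3/TZVP in the gas phase, each side as the set optimised it, each molecule on its own. The set assigned the saddle point to this reaction with a trained classifier and reports no path followed from it at a DFT level. Bond orders (Wiberg, IAO basis) and IAO charges are ours, at B3LYP-D3(BJ)/def2-SVP on the set's geometries.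

How long is the heavy-atom contact in the ring? The optimised saddle point has C7-O9 at 2.07 Å at the transition state. On this distance, the forecast of 1.95 Å for C7-O9 was 0.12 Å too short, which counts as a hit.

Where does the hydrogen sit between its two neighbours? The calculation finds N4-H4 at 1.32 Å. The forecast of 1.28 Å for N4-H4 was 0.04 Å too short, which counts as a hit. On the other side of H4 the structure shows C2-H4 at 1.33 Å.

What do the bond orders add? For the two bonds to hydrogen they come out as N4-H4 with a bond order of 0.44 and C2-H4 with a bond order of 0.47. Set against the new bond to oxygen, the bond order of C7-O9 at the transition state, 0.37, is smaller than that of C2-H4, 0.47. The three bonds of the ring that only change their order appear as C3-N4 with a bond order of 1.32 at the transition state, C7-C3 with a bond order of 1.47 and C2-O9 with a bond order of 1.39.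

How far has each forming or breaking bond come? Counted as shares, N4-H4 has made 51% of its change in bond order, and C2-H4 has made 49% of its change in bond order. For the third, C7-O9 has made 38% of its change in bond order. Over the set, the three forming and breaking bonds have made 46% of their change in bond order on average. As to the look of the saddle point, the blind forecast that the transition state would be central holds: the saddle point is central.

What separates the two sides in energy? The computed energies give a reaction energy that comes to -18.3 kcal/mol. The way back faces a 50.8 kcal/mol reverse barrier above the product.

How high is the forward climb? It comes out as a barrier of 32.5 kcal/mol above the separate reactants. Here the blind forecast of 45.0 kcal/mol for the barrier was 12.5 kcal/mol too high. A second calculation, at the more reliable ωB97M-V/def2-TZVP//B3LYP-D3(BJ)/def2-SVP and with each molecule at its lowest located minimum, gives this step a forward barrier of 42.5 kcal/mol.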